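Notes to self on this step, drawing first: `C[C:4]([CH:8]=[CH2:3])=[CH2:6].O=C[C:7]#[C:5]c1ccccc1>>C[C:4]1=[CH:8][CH2:3][C:5](c2ccccc2)=[C:7](C=O)[CH2:6]1`.

In the four-carbon chain C3, C8, C4, C6, the two outer atoms C3 and C6 are methylene ends. C4, right next to C6, carries the methyl group. C8, right next to C3, carries one hydrogen. On the alkyne, C7 carries the formyl group and C5 carries the phenyl ring, so each alkyne carbon has a different group on it.

Two bonds form, C3-C5 and C6-C7. C3-C8 drops to a single bond. C4-C6 drops to a single bond as well. C8-C4 rises to a double bond. C5-C7 is drawn triple on the left and double on the right. The carbons C3, C8, C4, C6, C7 and C5 make up a six-membered ring in the product, with the methyl group on C4, the phenyl ring on C5 and the formyl group on C7.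

The step drawn here, read from left to right, is a Diels-Alder reaction with an alkyne as the dienophile. Turning an acyl group about its bond to the alkyne carbon can give more than one saddle point, and only one of them is given here, so its barrier is not shown to be the lowest; a check of eight reactions of amide, aldehyde, trifluoromethyl ketone and diester alkynes (b3lyp-d3bj with def2-svp, up to five starts each) found two to four, the two lowest about the same in height on six, close on two.

The saddle point and the minima on both sides were optimised at B3LYP-D3(BJ)/def2-SVP in the gas phase, and at that saddle point the reacting atoms form a ring of six atoms. Every other level in these notes is a single point on those structures.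

Open for me now: how high is the barrier at this one saddle point? How far does that number differ from one level to the next? What does each level give for the reaction energy?

Bookkeeping for all of this: energies are given in electronic energy at B3LYP-D3(BJ)/def2-SVP in the gas phase and a barrier is counted from the separated molecules, unless something else is named.

Shifts come first, each counted against the geometry's own level. For the first of the four other levels, only the basis set is different: in electronic energy in the gas phase, the change from B3LYP-D3(BJ)/def2-SVP to B3LYP-D3(BJ)/def2-TZVP//B3LYP-D3(BJ)/def2-SVP raises the barrier, counted from the separated molecules, by 2.3 kcal/mol. With a different functional and a different basis set at once, in electronic energy in the gas phase, the change from B3LYP-D3(BJ)/def2-SVP to M06-2X/6-311+G(d,p)//B3LYP-D3(BJ)/def2-SVP raises the barrier, counted from the separated molecules, by 4.1 kcal/mol. For the third level on my list, in electronic energy in the gas phase, the change from B3LYP-D3(BJ)/def2-SVP to ωB97M-V/def2-TZVP//B3LYP-D3(BJ)/def2-SVP raises the barrier, counted from the separated molecules, by 5.2 kcal/mol. The fourth closes the series: in electronic energy in the gas phase, the change from B3LYP-D3(BJ)/def2-SVP to ωB97X-D/def2-TZVP//B3LYP-D3(BJ)/def2-SVP raises the barrier, counted from the separated molecules, by 6.3 kcal/mol.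

Now the heights themselves, in the same order, with the geometry's own level at the head. Keeping the structures of the saddle point and of the minima on both sides as B3LYP-D3(BJ)/def2-SVP gave them, the barrier in electronic energy above the separated molecules in the gas phase is 16.2 kcal/mol at B3LYP-D3(BJ)/def2-SVP, 18.5 kcal/mol at B3LYP-D3(BJ)/def2-TZVP, 20.3 kcal/mol at M06-2X/6-311+G(d,p), 21.4 kcal/mol at ωB97M-V/def2-TZVP and 22.5 kcal/mol at ωB97X-D/def2-TZVP.

For the step as a whole, the reaction energy comes next, again level by level. At the head stands a -67.1 kcal/mol reaction energy at B3LYP-D3(BJ)/def2-SVP in the gas phase, in electronic energy, between the separate, relaxed molecules of the two sides. With the basis set swapped, the calculation has a -59.1 kcal/mol reaction energy at B3LYP-D3(BJ)/def2-TZVP//B3LYP-D3(BJ)/def2-SVP in the gas phase, in electronic energy, between the separate, relaxed molecules of the two sides. Next on my list comes a -64.9 kcal/mol reaction energy at M06-2X/6-311+G(d,p)//B3LYP-D3(BJ)/def2-SVP in the gas phase, in electronic energy, between the separate, relaxed molecules of the two sides. The third entry of the other levels is a -66.3 kcal/mol reaction energy at ωB97M-V/def2-TZVP//B3LYP-D3(BJ)/def2-SVP in the gas phase, in electronic energy, between the separate, relaxed molecules of the two sides. The series closes with a -66.1 kcal/mol reaction energy at ωB97X-D/def2-TZVP//B3LYP-D3(BJ)/def2-SVP in the gas phase, in electronic energy, between the separate, relaxed molecules of the two sides.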